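Study notes on one step: `c1c2c(cc(cc2-c2ccc([C@H]3[C@@H]4[N:9](CCC[CH2:5][Br:6])C[C@@H](C4)C3)cc2)C(O)=O)cc(-c2ccc(cc2)C(F)(F)F)c1>>c1(ccc(C(F)(F)F)cc1)-c1ccc2c(cc(C(=O)O)cc2c1)-c1ccc(cc1)[C@@H]1C[C@H]2C[N+:9]3([C@@H]1C2)CCC[CH2:5]3.[Br-:6]`. The forecaster reasoned that N9 should attack C5 of its own four-carbon arm from the back side and push out bromide in a single step. In kind, the step is a displacement of bromide by an amine of the same chain, which closes a ring. The forecaster reasoned that this closure would give a five-membered ring around a spiro quaternary ammonium centre. The forecaster argued that a neutral molecule in the gas phase would have to separate into a cation and a bromide anion, with nothing to stabilise the developing charges. That should count heavily against the step. The forecaster judged the five-membered ring to be the favourable case on the other side. The chain should reach C5 with ease, and only a few rotors should freeze. The tether should keep the approach from being perfectly linear, and that bend should cost a little energy. The forecaster thought the exposed lone pair on N9 would help. It expected some hindrance from the aryl-bearing ring carbon two bonds from N9 and none at the unbranched C5. The carboxylic acid, the biaryl and the trifluoromethyl group should have hardly any say in the barrier. The forecaster reasoned from that balance to a free energy barrier. It pictured a charge-separated transition state with C5-Br6 stretched well beyond its normal length. N9-C5 should be fairly short there, though clearly longer than a finished bond to a quaternary nitrogen.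

Now the calculation. Behind both geometries and energies stands a neural network potential named OrbMol v2. Counting starts at the minimum at the start of the path, in gas-phase free energy (298 K, 1 atm, low modes treated after Grimme). For the step as a whole the computation finds a reaction energy that comes to 3.7 kcal/mol from the first minimum to the last, with the products still together as an ion pair. The climb comes out as a barrier of 24.6 kcal/mol. The blind forecast of 25.0 kcal/mol for the barrier was 0.4 kcal/mol too high. The path was followed from one starting conformer.

Next, the two changing bonds. GFN2-xTB provided the Wiberg bond orders. The saddle point carries an N9-C5 bond order of 0.36 in the transition structure and a C5-Br6 bond order of 0.52. Its geometry has N9-C5 measuring 1.99 Å in the transition structure. The guess of 2.03 Å for N9-C5 turned out 0.04 Å too long. The finished bond in the product shows N9-C5 at 1.51 Å at the path's end. Then the bond to bromine. The reactant has C5-Br6 at 1.95 Å at the reactant end. Beside it, the saddle point has C5-Br6 measuring 2.51 Å at the saddle point. The forecast of 2.50 Å for C5-Br6 ended up 0.01 Å too short. The potential approximates ωB97M-V in def2-TZVPD. The uphill reaction energy belongs to the gas phase. A polar solvent stabilises the ammonium and bromide ions, and there such a ring closure runs downhill.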